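`F[C:3]([CH:4]=[CH2:7])=[CH2:5].CO/[CH:1]=[CH:6]/[N+](=O)[O-]`

Two new bonds have to be made: C7-C6 forms and C5-C1 forms. They join the two methylene ends of the diene `[CH2:7]=[CH:4][C:3](=[CH2:5])F` to the two alkene carbons of `CO/[CH:1]=[CH:6]/[N+](=O)[O-]`. Within the diene, C7-C4 drops to a single bond and C3-C5 drops to a single bond, while C4-C3 rises to a double bond. In the other molecule C6-C1 drops to a single bond. No bond is broken outright.

What comes out of this? The product is `CO[C@@H:1]1[CH2:5][C:3](F)=[CH:4][CH2:7][C@H:6]1[N+](=O)[O-]`, a ring of six carbons. C3 keeps its fluorine, C1 its methoxy group and C6 its nitro group. At the saddle point the reacting atoms form a ring of six atoms, and the arrangement is exo.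

How high is the climb to that saddle point? The question needs a convention. In what follows, barriers are counted from the separated molecules; unless something else is named they are given in electronic energy, in the gas phase, at ωB97M-V/def2-TZVP//B3LYP-D3(BJ)/def2-SVP.

What is the height under that convention? The calculation finds a barrier of 22.8 kcal/mol in electronic energy above the separated molecules at ωB97M-V/def2-TZVP//B3LYP-D3(BJ)/def2-SVP in the gas phase.

From where else can the same saddle point be counted? The computed result for the other starting point is a barrier of 26.3 kcal/mol in electronic energy above the complex of the two partners at ωB97M-V/def2-TZVP//B3LYP-D3(BJ)/def2-SVP in the gas phase.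

What do other levels give for the same geometries? Side by side, on the geometries optimised at B3LYP-D3(BJ)/def2-SVP, the saddle point's and those of the minima on both sides, the barrier in electronic energy above the separated molecules in the gas phase comes to 16.1 kcal/mol at B3LYP-D3(BJ)/def2-SVP, 25.7 kcal/mol at B3LYP/6-31G(d), 15.5 kcal/mol at B3LYP-D3(BJ)/6-31G(d), 23.7 kcal/mol at ωB97X-D/def2-TZVP and 22.8 kcal/mol at ωB97M-V/def2-TZVP.

How does each stand against the level of the geometries itself? For one of them, in electronic energy in the gas phase, the change from B3LYP-D3(BJ)/def2-SVP to B3LYP/6-31G(d)//B3LYP-D3(BJ)/def2-SVP raises the barrier, counted from the separated molecules, by 9.5 kcal/mol. For the next, in electronic energy in the gas phase, the change from B3LYP-D3(BJ)/def2-SVP to B3LYP-D3(BJ)/6-31G(d)//B3LYP-D3(BJ)/def2-SVP moves the barrier, counted from the separated molecules, by 0.7 kcal/mol, which counts as about the same. For the remaining comparison, in electronic energy in the gas phase, the change from B3LYP-D3(BJ)/def2-SVP to ωB97X-D/def2-TZVP//B3LYP-D3(BJ)/def2-SVP raises the barrier, counted from the separated molecules, by 7.6 kcal/mol.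

How far apart do the two starting points lie at the geometry's own level? There, counted from the complex of the two partners the barrier in electronic energy at B3LYP-D3(BJ)/def2-SVP in the gas phase is 5.1 kcal/mol higher than counted from the separated molecules. The depth of the complex is no sharp number here: in a double-zeta basis close partners borrow each other's basis functions, and that lowers both the complex and the transition state by a few kcal/mol against the separated molecules.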